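`C[Si](C)(C)[C:1]1=[CH:3][CH2:2][C:8]1=O`

How high is the barrier for opening this ring, and which number should I call the barrier?

Let us begin with the drawing. The trimethylsilyl group sits on C1, which is doubly bonded to C3 and singly bonded to the carbonyl carbon C8, while C2 is a methylene end carrying only hydrogens: `C[Si](C)(C)[C:1]1=[CH:3][CH2:2][C:8]1=O>>C[Si](C)(C)[C:1]([CH:3]=[CH2:2])=[C:8]=O`. The ring as drawn has four carbon atoms. The C8-C2 bond breaks, C8-C1 rises to a double bond, C3-C2 rises to a double bond, and C1-C3 drops to a single bond.

As drawn, from left to right, this step is an electrocyclic ring opening of a cyclobutenone to a vinylketene.

What would one look for from these structures alone? The forecaster reasoned that the energy freed by opening the four-membered ring would have to be set against the cost of building a ketene. It thought the silicon on C1 would stabilise the ketene and lower the barrier. The forecaster concluded that these two effects should make the opening downhill on the electronic surface. The forecaster inferred a figure for the barrier and a figure for the reaction energy.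

Now we need a convention for the count. Barriers are counted from the reactant at its lowest located minimum; unless something else is named they are given in electronic energy, in the gas phase, at ωB97M-V/def2-TZVP//B3LYP-D3(BJ)/def2-SVP. The ring opening then has a barrier of 26.5 kcal/mol in electronic energy above the reactant at its lowest located minimum at ωB97M-V/def2-TZVP//B3LYP-D3(BJ)/def2-SVP in the gas phase. On the height of the climb, the blind forecast of 28.0 kcal/mol for the barrier in electronic energy above the reactant at its lowest located minimum at ωB97M-V/def2-TZVP//B3LYP-D3(BJ)/def2-SVP in the gas phase was 1.5 kcal/mol too high, which counts as a hit.

A second starting point is the minimum that the path itself reaches on the reactant side. Counted from there, the step carries a barrier of 26.5 kcal/mol in electronic energy above the minimum at the reactant end of the path at ωB97M-V/def2-TZVP//B3LYP-D3(BJ)/def2-SVP in the gas phase.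

Next, keep the geometries and change the method. The barrier in electronic energy above the reactant at its lowest located minimum in the gas phase, always with the saddle point and the minima on both sides as optimised at B3LYP-D3(BJ)/def2-SVP, comes to 24.2 kcal/mol at B3LYP-D3(BJ)/def2-SVP, 24.7 kcal/mol at B3LYP-D3(BJ)/6-31G(d), 25.2 kcal/mol at PBE0-D3(BJ)/def2-TZVP, 28.8 kcal/mol at ωB97X-D/def2-SVP and 26.5 kcal/mol at ωB97M-V/def2-TZVP. Set against the geometry's own level, in electronic energy in the gas phase, the change from B3LYP-D3(BJ)/def2-SVP to ωB97X-D/def2-SVP//B3LYP-D3(BJ)/def2-SVP raises the barrier, counted from the reactant at its lowest located minimum, by 4.5 kcal/mol. Likewise, in electronic energy in the gas phase, the change from B3LYP-D3(BJ)/def2-SVP to B3LYP-D3(BJ)/6-31G(d)//B3LYP-D3(BJ)/def2-SVP moves the barrier, counted from the reactant at its lowest located minimum, by 0.5 kcal/mol, which counts as about the same.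

Last come four continuum models. For the first, going from the gas phase to a conductor-like polarizable continuum model of toluene at B3LYP-D3(BJ)/def2-SVP, in electronic energy, moves the barrier, counted from the reactant at its lowest located minimum, by 0.6 kcal/mol, which counts as about the same. For the second, going from the gas phase to the SMD (solvation model based on density) continuum model of toluene at B3LYP-D3(BJ)/def2-SVP, in electronic energy, raises the barrier, counted from the reactant at its lowest located minimum, by 1.4 kcal/mol. Next, going from the gas phase to a conductor-like polarizable continuum model of acetonitrile at B3LYP-D3(BJ)/def2-SVP, in electronic energy, raises the barrier, counted from the reactant at its lowest located minimum, by 1.1 kcal/mol. Finally, going from the gas phase to the SMD (solvation model based on density) continuum model of acetonitrile at B3LYP-D3(BJ)/def2-SVP, in electronic energy, raises the barrier, counted from the reactant at its lowest located minimum, by 1.7 kcal/mol.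

That leaves the question of where the step leads. The step has a reaction energy in electronic energy between the minima at the two ends of the path at ωB97M-V/def2-TZVP//B3LYP-D3(BJ)/def2-SVP in the gas phase that comes to -6.7 kcal/mol. It also has a reaction energy in electronic energy between the minima at the two ends of the path at B3LYP-D3(BJ)/def2-SVP in the gas phase that comes to -8.8 kcal/mol. The two sides show a reaction energy in electronic energy between the separate, relaxed molecules of the two sides at ωB97M-V/def2-TZVP//B3LYP-D3(BJ)/def2-SVP in the gas phase that comes to -7.9 kcal/mol. The blind forecast of -9.0 kcal/mol for the reaction energy in electronic energy between the separate, relaxed molecules of the two sides at ωB97M-V/def2-TZVP//B3LYP-D3(BJ)/def2-SVP in the gas phase was 1.1 kcal/mol too low, which counts as a hit.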